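`C[N+:4]([B-:5](F)(F)[CH2:2][C:1](c1cccc(C#N)c1)=[CH2:8])=[CH2:3]>>C[N:4]([B:5](F)F)[CH2:3][CH2:8][C:1](c1cccc(C#N)c1)=[CH2:2]`

`C[N+:4]([B-:5](F)(F)[CH2:2][C:1](c1ccoc1)=[CH2:8])=[CH2:3]>>C[N:4]([B:5](F)F)[CH2:3][CH2:8][C:1](c1ccoc1)=[CH2:2]`

One class holds both reactions shown: taken from left to right as drawn, either one is a transfer of the allyl group from boron to the imine carbon within the adduct of an allylborane with an imine, over a ring of six, giving an aminoborane.

The single change between the two structures is the group on C1: a 3-cyanophenyl group in the 3-cyanophenyl member, a 3-furyl group in the 3-furyl member. In both reactions the left-hand side is the adduct. N4 carries a formal positive charge, a methyl group and a double bond to the methylene carbon C3. N4 is also bonded to B5, which carries a formal negative charge, two fluorines and the methylene carbon C2. C2 is bonded to C1, and C1 has a double bond to the terminal methylene carbon C8.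

The right-hand side of both reactions is the aminoborane, with N4 and B5 formally neutral. The new bond is C8-C3, and C2-B5 is lost. C8-C1 drops to a single bond, C1-C2 rises to a double bond, and N4-C3 drops to a single bond. That leaves a chain running from N4 through C3 and C8 to C1, with C2 as the terminal methylene carbon.

On each side the changed group sits directly on C1, an atom whose bonds change: C1 is the shared atom of C8-C1 and C1-C2. In the 3-cyanophenyl member the cyano group stands on the ring, meta to the ring's bond to C1. In the 3-furyl member a ring carbon beta to the ring oxygen is bonded to C1.

At neither level is a structure relaxed again: reactants and products stand as optimised at B3LYP-D3(BJ)/def2-SVP; neither the kind of energy nor the medium changes: each number is an electronic reaction energy in the gas phase; both reaction energies are defined alike: the difference between the reactant and the product, each at its lowest located minimum, with the left-hand side subtracted; a difference of 1.0 kcal/mol or less is too close to call; above that, the lower reaction energy is the more negative or less positive one.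

At B3LYP/def2-SVP the reaction energy of the 3-cyanophenyl member is -23.5 kcal/mol and that of the 3-furyl member -22.2 kcal/mol; the 3-cyanophenyl member's reaction energy is the lower of the two, by 1.3 kcal/mol.

The reaction energies at B3LYP-D3(BJ)/def2-SVP are -24.0 kcal/mol (the 3-cyanophenyl member) and -23.5 kcal/mol (the 3-furyl member); the two differ by 0.5 kcal/mol: too close to call.

On paper, the 3-furyl member's reaction forwards and the 3-cyanophenyl member's backwards add up to an exchange, whose energy is the 3-furyl member's reaction energy less the 3-cyanophenyl member's.

Between B3LYP/def2-SVP and B3LYP-D3(BJ)/def2-SVP the shifts in reaction energy are -0.5 kcal/mol for the 3-cyanophenyl member, -1.3 kcal/mol for the 3-furyl member: the difference goes from +1.3 kcal/mol to +0.5 kcal/mol, a change of 0.8 kcal/mol.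

In this class, where 182 pairs of 134 reactions are counted, by size, reaction energies shift by 0.6 kcal/mol in the median and differences change by 0.6 kcal/mol; eight in ten differences change by no more than 1.5 kcal/mol; a lower member is named at B3LYP/def2-SVP in 123 pairs; at B3LYP-D3(BJ)/def2-SVP that member stays lower in 85, gives way in 3, and the call is too close in 35; the pairs counted for the class include this pair.

For a pair of the class that was not counted, take the difference at B3LYP-D3(BJ)/def2-SVP to be its value at B3LYP/def2-SVP: within 1.5 kcal/mol of that value eight times out of ten; the lower member stays the lower in 85 of 123 pairs that can be ranked; here the difference is no steadier than a single reaction energy, whose median shift is 0.6 kcal/mol against 0.6 kcal/mol; agreement between the two settings is counted; the accuracy of either level is a separate matter.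

This pair: a change of 0.8 kcal/mol in the difference, within the 1.5 kcal/mol that covers eight pairs in ten; at B3LYP/def2-SVP the lower reaction energy belongs to the 3-cyanophenyl member; at B3LYP-D3(BJ)/def2-SVP the call is too close.

How often such an estimate holds was counted on some computed cases of the class; for further cases it may hold less often.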